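In `O=S(=O)(c1ccccc1)[CH:7]=[N+:8]=[N-:6].CO[C:1]#[CH:5]>>CO[C:1]1=[CH:5][C@H:7](S(=O)(=O)c2ccccc2)[N:8]=[N:6]1`, C7-C5 and N6-C1 have to be made, but what else has to change on the way from the two reactants to the product, and how high is the barrier?

As drawn, from left to right, this step is a 1,3-dipolar cycloaddition of a diazo compound to an alkyne.

You have named both new bonds: C7-C5 forms and N6-C1 forms, and no bond breaks outright. Other bonds between the reacting atoms need attention as well. C7-N8, a double bond in the diazo compound, drops to a single bond. C5-C1, a triple bond in the alkyne, drops to a double bond. N6-N8 is drawn as a double bond on each side of the arrow.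

Now take the reactants one at a time. The diazo compound `[N-:6]=[N+:8]=[CH:7]S(=O)(=O)c1ccccc1` holds a chain of three atoms, C7, N8 and N6, with the formal positive charge on the middle atom N8 and the formal negative charge on the end atom N6. Its carbon C7 carries one hydrogen and a phenylsulfonyl group, whose sulfur holds two oxygens and a benzene ring. The alkyne `[CH:5]#[C:1]OC` has two different ends: C1 carries a methoxy group and C5 carries one hydrogen. The two ends of the chain meet the two ends of the triple bond in the way the labels say: C7 is joined to C5, and N6 to C1. At the saddle point these reacting atoms form a ring of five atoms.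

The product `CO[C:1]1=[CH:5][C@H:7](S(=O)(=O)c2ccccc2)[N:8]=[N:6]1` has a new five-membered ring made of C1, C5, C7, N8 and N6, and it carries no formal charges. C1 now bears the methoxy group and N6, and C7, with its hydrogen and phenylsulfonyl group, is a stereocentre with the configuration drawn.

Both barriers are electronic energies in the gas phase, counted from the separated molecules, on geometries from B3LYP-D3(BJ)/def2-SVP.

22.3 kcal/mol at B3LYP/def2-SVP, 11.8 kcal/mol at B3LYP-D3(BJ)/def2-SVP: this step's barrier moves by -10.5 kcal/mol between the two.

The class's own record, 226 steps computed alike: a median move of -7.9 kcal/mol, eight of ten from -9.7 kcal/mol to -6.2 kcal/mol: this step lies under the lower end of that span.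

For a next step of this class computed alike: add the class's median to the barrier at B3LYP/def2-SVP and allow for 1.8 kcal/mol: so near the sum came to the barrier at B3LYP-D3(BJ)/def2-SVP in eight of ten or more of these steps.

This step's own sum, 14.4 kcal/mol, misses its barrier at B3LYP-D3(BJ)/def2-SVP by 2.6 kcal/mol: more than the allowance.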